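Every bond stays in place across this step, and both ends share one drawing: `[CH2:2]1[N:5]([C@@H:6]([CH2:8][N:7]([C:3]([CH3:1])=O)[CH2:4]1)[c:9]1ccccc1)S(=O)(=O)c1ccc(F)cc1`. How much does it cost this ring to move? The moving part is the ring itself, C4-C2-N5-C6-C8-N7, with the fluorophenyl sulfonyl group on N5, the acetyl group on N7 through C3, and the phenyl ring on C6 through C9 carried along. The step is a piperazine ring leaving its chair. C9 on C6 is axial in the starting chair. Behind the structures and energies stands OrbMol v2, a neural network potential. The path starts from this chair, which need not be the lower one.

Before seeing any energy, the forecaster looked first at the two ring nitrogens: N5, bearing the sulfonyl group, seemed only mildly pyramidal, and N7, the amide nitrogen, seemed almost planar. Both were thought to reduce the torsional cost at their ring bonds, making departure from the chair a little easier than in cyclohexane, although the amide's hold on its planarity and conjugation was taken to stiffen the bonds around N7 and keep the barrier from being small. The phenyl group was judged the key substituent, sitting axial because an equatorial group would clash with the neighbouring sulfonyl group, and suffering only modest transannular contact. On leaving the chair it was pictured moving to a pseudo-axial or sideways position, which relieved those contacts slightly but risked pushing it toward the sulfonyl oxygens and gave up a favourable contact with the fluorophenyl ring, and these effects were thought roughly to cancel. The forecaster then trimmed the usual gap between chair and twist-boat for the flattened nitrogens and the relief around the phenyl group. The barrier was placed at a half-chair-like passage, and its ordinary value was trimmed slightly.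

The two minima are a chair and a twist-boat. Counting starts at the starting minimum, with gas-phase electronic energy. Going over the top costs the ring a barrier of 6.6 kcal/mol. The path began from one starting conformer. The step ends 4.0 kcal/mol above its start. The twist-boat keeps a barrier of 2.6 kcal/mol for the way back. Two readings at the ring nitrogens complete the picture. The angle sum at N5 reads 352° at the top of the barrier, against about 355° in the chair and about 355° in the twist-boat. The potential approximates ωB97M-V/def2-TZVPD. At the top of the barrier the departure from flat about C3-N7 comes to about 5°. The inverted chair lies beyond this step and was not calculated. For the barrier the guess was 10.0 kcal/mol, 3.4 kcal/mol too high. The forecast of 4.5 kcal/mol for end minus start ended up 0.5 kcal/mol too high.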